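`C=C[CH2:2][C:3](=[C:1]=N)[NH2:8]`

C3 carries the amino nitrogen N8 and the methylene C2 of an allyl group, and beside it stands C1, doubly bonded both to C3 and to a terminal nitrogen with one hydrogen: `C=C[CH2:2][C:3](=[C:1]=N)[NH2:8]>>[H]/N=[C:1](\[C-:3]=[NH2+:8])[CH2:2]C=C`. The bonds that change in this step: a carbon-carbon bond forms, a carbon-carbon bond breaks, a carbon-nitrogen single bond becomes a double bond and a carbon-carbon double bond becomes a single bond; the members of its class, steps that start from one molecule, drawn from a public data set and recomputed here, share this pattern. For the class it counts which bonds change and which of them share an atom, nothing else in the molecule; no member has more than 10 non-hydrogen atoms.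

Where does the allyl group stand at each end of the step? In the reactant, an open chain, C2 is bonded to C3, and the neighbours of C1 are C3 and the terminal nitrogen. The allyl group has its carbon-carbon double bond among the unlabelled atoms. C2-C3 breaks and C2-C1 forms, so the allyl group ends on the neighbouring carbon.

What shape do the reacting atoms take at the saddle point? C1, C2 and C3 form a ring of three atoms there, and N8 lies outside it.

What becomes of the other two bonds at C3? C3-C1 drops to a single bond and C3-N8 rises to a double bond.

What is new in the product? C1 now bears C2 with its allyl chain, beside C3 and the imine nitrogen. The neighbours of C3 are C1 and N8; it carries no hydrogen and a formal negative charge. N8, with two hydrogens, carries a formal positive charge.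

Both barriers count from the minimum at the reactant end of the path, at B3LYP-D3(BJ)/def2-SVP, with geometries and harmonic frequencies of that level, as an ideal gas at 298.15 K and 1 atm; in this class one molecule passes through the saddle point. A free energy of activation holds more than the electronic barrier: the changes in zero-point energy and thermal enthalpy, and the entropy change times minus the temperature. A correction of -0.8 kcal/mol leads from this step's barrier of 46.3 kcal/mol in electronic energy to 45.5 kcal/mol in free energy. Counted over 110 of the class's steps, the correction has a median of -1.6 kcal/mol; the middle four fifths reach from -2.5 kcal/mol to -0.8 kcal/mol; the step told here lies at the upper end of that range. On a further step of the class take 1.6 kcal/mol off the electronic barrier and keep a margin of 0.9 kcal/mol: that held in at least four of five counted steps. The rule's answer for this step is 44.7 kcal/mol, the calculated barrier 45.5 kcal/mol; they part by 0.8 kcal/mol: inside the margin.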